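The question: for the step `CO/[CH:3]=[CH:1]/[CH:6]=[CH2:4].c1cncc(C[CH:2]=[O:5])c1>>CO[C@H:3]1[CH:1]=[CH:6][CH2:4][C@H:2](Cc2cccnc2)[O:5]1`, how high is the barrier, how long are the two forming bonds at the transition state, and what character does that transition state have?

The forecaster saw the structures, the bonds that change, the level, the medium and what was asked, and it saw no number of the calculation. As drawn, from left to right, this step is a hetero-Diels-Alder reaction of a diene with a heterodienophile. Partner A is `[CH2:4]=[CH:6]/[CH:1]=[CH:3]/OC`, which bears C1, C3, C4 and C6, and partner B is `[O:5]=[CH:2]Cc1cccnc1`, which bears C2 and O5. In partner A, C3 bears the methoxy group and C4 is the methylene end. In partner B, C2 and O5 make up the carbonyl group, and C2 is linked through a methylene group to a pyridine ring. C4-C2 forms and C3-O5 forms, so a ring of six atoms closes: C3, C1, C6, C4, C2 and O5. C6-C1 rises to a double bond, while C4-C6, C1-C3 and C2-O5 each drop to a single bond.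

The forecaster reasoned that the methoxy group would push electron density through the diene and make C4 the nucleophilic end. It reasoned that C2 should be the electrophilic end of the aldehyde. The forecaster expected the contact between these two atoms to be the dominant interaction. The forecaster expected C3-O5 to trail far behind, since it would join the oxygen-bearing diene carbon to the carbonyl oxygen. The forecaster judged that an aldehyde without an acid would be a reluctant two-atom partner. It expected the methoxy group to help without making the step fast. The forecaster pictured one bond well on its way, the other barely begun and the ring still open and flexible. It concluded that the transition state would be central in character.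

Now the calculation, starting with the geometry. It locates a saddle point with a single imaginary frequency of 516i cm-1. The path runs in one stage. The transition state is exo, and its reacting atoms form a ring of six atoms. The optimised structure has C4-C2 measuring 1.99 Å at the transition state. The forecast of 2.05 Å for C4-C2 is 0.06 Å longer than the calculated value and counts as a hit. The oxygen side of the ring shows C3-O5 measuring 2.16 Å. The forecast of 2.60 Å for C3-O5 is 0.44 Å longer than the calculated value. For scale, the path ends with C4-C2 measuring 1.53 Å at the product end of the path and C3-O5 measuring 1.41 Å.

The energies come next. The setting, unless another is named: electronic energy, ωB97M-V/def2-TZVP//B3LYP-D3(BJ)/def2-SVP, the gas phase, with a barrier measured from the separated molecules. Each partner must change shape to reach the saddle point. The electronic distortion energy of partner A at B3LYP-D3(BJ)/def2-SVP in the gas phase, 25.0 kcal/mol, is larger than that of partner B, 16.0 kcal/mol. Against that cost stands an electronic interaction energy of -28.7 kcal/mol between the two distorted partners at the transition state at B3LYP-D3(BJ)/def2-SVP in the gas phase. Of the two possible pairings of frontier orbitals, the gap from the HOMO of partner B to the LUMO of partner A at B3LYP-D3(BJ)/def2-SVP, 6.4 eV, is larger than the gap from the HOMO of partner A to the LUMO of partner B at B3LYP-D3(BJ)/def2-SVP, 4.7 eV. By bond order is meant the Wiberg bond order in the IAO basis, by charge the IAO charge, at B3LYP-D3(BJ)/def2-SVP. The charge balance between the molecules comes next: partner A has given up 0.29 e of charge at the transition state, and partner B has taken up 0.29 e of charge at the transition state.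

How high is the climb? A first answer is a barrier of 12.2 kcal/mol in electronic energy above the separated molecules at B3LYP-D3(BJ)/def2-SVP in the gas phase. The answer for the setting of this text is a barrier of 17.5 kcal/mol in electronic energy above the separated molecules at ωB97M-V/def2-TZVP//B3LYP-D3(BJ)/def2-SVP in the gas phase. The blind forecast of 22.0 kcal/mol for the barrier in electronic energy above the separated molecules at ωB97M-V/def2-TZVP//B3LYP-D3(BJ)/def2-SVP in the gas phase lies 4.5 kcal/mol over the calculated value. The step as a whole has a reaction energy that comes to -33.6 kcal/mol in electronic energy between the separate, relaxed molecules of the two sides at ωB97M-V/def2-TZVP//B3LYP-D3(BJ)/def2-SVP in the gas phase.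

One question remains: how far has each bond come at the saddle point? The forming bonds stand at a bond order of 0.50 for C4-C2 at the transition state and a bond order of 0.24 for C3-O5. Within the carbon chain of partner A, the values are a bond order of 1.45 for C6-C1, a bond order of 1.38 for C4-C6 and a bond order of 1.37 for C1-C3. The carbonyl group of partner B has a bond order of 1.43 for C2-O5. C4-C2 has covered 51% of the way to its product bond order, and C3-O5 has covered 25% of the way to its product bond order. The two forming bonds have made 38% of their change in bond order on average. The motion across the barrier has its own measure: C4-C2 makes up 84% of the stretching of the two forming bonds in the imaginary mode, and C3-O5 makes up 16% of the stretching of the two forming bonds in the imaginary mode. The calculation assigns a synchronicity of 0.66 at the transition state. As for the character of the transition state, the blind forecast that the transition state would be central does not hold: this is an early transition state.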